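`N#C[C:3]#[N+:1][O-:5].CS[CH:9]=[CH2:2]>>CS[C@@H:9]1[C:3](C#N)=[N:1][O:5][CH2:2]1`

`CC[C:3]#[N+:1][O-:5].CS[CH:9]=[CH2:2]>>CC[C:3]1=[N:1][O:5][CH2:2][C@@H:9]1SC`

As drawn, from left to right, either reaction is a 1,3-dipolar cycloaddition of a nitrile oxide to an alkene.

Both reactions share the alkene partner, methyl vinyl sulfide, with its methylthio group on C9 and a methylene end at C2. They also share the reacting core of the nitrile oxide: C3, N1 and O5 in a row, with a positive charge drawn on N1 and a negative one on O5. Two bonds form in each reaction, C3-C9 and O5-C2. C9-C2 drops to a single bond, and C3-N1, drawn triple in the nitrile oxide, is drawn double in the product. No bond breaks outright. The one change is the group on C3: the cyano member has a cyano group there, the ethyl member an ethyl group. That group sits directly on a reacting atom, one that takes on a new bond. Each product is a five-membered ring of C3, N1, O5, C2 and C9, an isoxazoline, with the varied group still on C3 and the methylthio group on C9.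

One set of geometries, from the gas phase, serves both media; a barrier means, for both members, the height above the separated molecules; all barriers here are electronic energies from one level, B3LYP-D3(BJ)/def2-SVP; no lower barrier is named where the two lie within 1.0 kcal/mol.

The cyano member's barrier stands at 10.5 kcal/mol and the ethyl member's at 11.1 kcal/mol in the gas phase, a gap of 0.6 kcal/mol: too close to call.

The cyano member comes to a barrier of 11.6 kcal/mol in a conductor-like polarizable continuum model of acetonitrile, the ethyl member to one of 13.3 kcal/mol; the cyano member's is the lower by 1.7 kcal/mol.

With the change of medium the cyano member's barrier moves by +1.1 kcal/mol and the ethyl member's by +2.2 kcal/mol; the gap between the two, counted as the ethyl member's barrier less the cyano member's, changes from +0.6 kcal/mol to +1.7 kcal/mol, by 1.1 kcal/mol.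

Taking the counted pairs of the class together, 781 pairs of 884 reactions, a single barrier moves by a median of 1.6 kcal/mol, the gap of a pair by a median of 0.3 kcal/mol, signs left aside; eight of ten gaps stay within 0.7 kcal/mol; among the 445 pairs with a called gap in the gas phase the order is the same in the conductor-like model of acetonitrile for 388, the other way round for 1 and too close to call for 56; the count takes in this pair too.

If a further pair of this class is in question, the estimate of the gap in the conductor-like model of acetonitrile is the gap in the gas phase, to within 0.7 kcal/mol in eight cases of ten; against a gap's 0.3 kcal/mol, a barrier's own median move is 1.6 kcal/mol: twice as much or more; none of these numbers says how accurate the continuum model is.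

Here the gap moves by 1.1 kcal/mol, which is beyond the allowance of 0.7 kcal/mol; the order of the two is too close to call in the gas phase and called in the conductor-like model of acetonitrile, with the cyano member the lower.

How often such an estimate holds was counted on some computed cases of the class; for further cases it may hold less often.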